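`C[Se@@:5]([CH2:4][C:2](c1ccccc1)=[CH2:7])=[O:9]>>C[Se:5][O:9][CH2:7][C:2](c1ccccc1)=[CH2:4]`

`CC(C)(C)O[C:2](=[CH2:7])[CH2:4][Se@@:5](C)=[O:9]>>CC(C)(C)O[C:2]([CH2:7][O:9][Se:5]C)=[CH2:4]`

Read from left to right, both reactions drawn here are of one class: each is a [2,3]-sigmatropic rearrangement of an allylic sulfoxide or selenoxide (the Mislow-Evans type).

Both reactions start from an allylic selenoxide with the same core: Se5 carries a methyl group and the oxygen O9 and is bonded to the methylene carbon C4; C4 is joined to C2, and C2 is doubly bonded to the terminal methylene carbon C7. In each reaction, the new bond C7-O9 forms and C4-Se5 breaks. C2-C4 rises to a double bond, C7-C2 drops to a single bond, and Se5-O9 drops to a single bond. The reacting atoms Se5, C4, C2, C7 and O9 form a ring of five atoms at the transition state. The one group that is changed sits on C2: the phenyl member has a phenyl ring bonded there through a ring carbon, and the tert-butoxy member has a tert-butoxy group bonded there through its oxygen. C2 forms and breaks no bond as drawn, and it stands next to C4 and C7, which do. In each product, O9 bridges Se5 and C7, the methyl group remains on Se5, and C4 is a terminal methylene carbon doubly bonded to C2, which still carries the phenyl or tert-butoxy group.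

The numbers compared are barriers at B3LYP-D3(BJ)/def2-SVP in the gas phase; both kinds of energy are computed on one set of geometries, optimised at B3LYP-D3(BJ)/def2-SVP, with the harmonic frequencies from there; two barriers that lie 1.0 kcal/mol or less apart count as too close to call; either member's barrier starts from the reactant at its lowest located minimum; 298.15 K and 1 atm, ideal gas, are the conditions of the free energies. The phenyl member's barrier stands at 9.4 kcal/mol and the tert-butoxy member's at 13.4 kcal/mol in electronic energy: the two lie 4.0 kcal/mol apart, and the phenyl member has the lower barrier. For the phenyl member the barrier in free energy is 10.1 kcal/mol, for the tert-butoxy member it is 13.7 kcal/mol: the two lie 3.6 kcal/mol apart, and the phenyl member has the lower barrier. From electronic energy to free energy the phenyl member's barrier moves by +0.7 kcal/mol and the tert-butoxy member's by +0.3 kcal/mol; the tert-butoxy member's barrier less the phenyl member's makes a gap of +4.0 kcal/mol before the change and of +3.6 kcal/mol after, a move of 0.4 kcal/mol. For the 156 pairs counted in this class, which 125 reactions make up, 0.3 kcal/mol is the median size of a barrier's move and 0.4 kcal/mol that of a gap's; eight of ten gaps move by 0.9 kcal/mol or less; 86 of the pairs have a gap that is called in electronic energy: in free energy the order is kept in 76 of these, turned round in none and too close to call in 10; this pair is one of those counted. Turning to a further pair of the class, the gap in electronic energy stands for the gap in free energy, give or take 0.9 kcal/mol in eight cases of ten; a single barrier moves no further here than a gap: 0.3 kcal/mol in the median against 0.4 kcal/mol; these numbers leave aside how near the harmonic treatment comes to the truth. This pair's gap moves by 0.4 kcal/mol, within the allowance of 0.9 kcal/mol; the phenyl member has the lower barrier in electronic energy and in free energy alike: the order holds.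

How often such an estimate holds was counted on some computed cases of the class; for further cases it may hold less often.

The electronic barriers are better taken from ωB97M-V/def2-TZVP, which on the same geometries gives 17.6 kcal/mol for the phenyl member and 23.6 kcal/mol for the tert-butoxy member.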